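Question: follow the fragmentation of `[NH2:7][O:4][CH2:9][C:5](=O)O` into `[H]/N=[O+]/[CH2-]` and `O=CO` along its reaction path, and say where the transition state lies, how the bond changes stand there and how high the barrier is.

Three bonds have to be dealt with as drawn. C9-C5 breaks, N7-H7 breaks, and C5-H7 forms. The labelled reaction is `O=[C:5](O)[CH2:9][O:4][NH2:7]>>[H]/[N:7]=[O+:4]/[CH2-:9].O=[CH:5]O`. In the reactant the carboxyl carbon C5 is bonded to the methylene carbon C9, C9 is bonded to the oxygen O4, O4 is bonded to the nitrogen N7, and N7 carries the hydrogen H7. H7 has to leave the nitrogen and arrive at C5, the same carbon that is released from C9. The chain H7, N7, O4, C9, C5 is closed by the new contact of C5 and H7, so the reacting atoms form a ring of five atoms in the transition state. One fragment keeps the carboxyl group and takes up H7. The other fragment keeps N7, O4 and C9, drawn with a positive formal charge on O4 and a negative formal charge on C9.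

What is open? Does the path run through an intermediate or in a single pass? Where on it does the transition state lie? How do the three bond changes stand against each other at that place? How high is the climb?

Two conventions are needed for the answers. For the bonds, by bond order is meant the Wiberg bond order in the IAO basis. For the energies, the level is B3LYP-D3(BJ)/def2-SVP in the gas phase and the energies are given in electronic energy, unless something else is named; a barrier is counted from the minimum at the reactant end of the path.

On the overall course, the path runs in one stage.

The place to look at now is the middle of the stretch, where H7 stands between N7 and C5 and the distance from C9 to C5 has opened. The calculation gives that at 49% of the stretch of the path in which the bonds change the electronic energy at B3LYP-D3(BJ)/def2-SVP in the gas phase is 69.5 kcal/mol above the minimum at the reactant end of the path, with C5-H7 at 1.40 Å (bond order 0.40), C9-C5 at 2.17 Å (0.39), N7-H7 at 1.31 Å (0.51).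

Where is the transition state relative to this point? The calculation finds that the transition state lies at 54% of the stretch of the path in which the bonds change, and judged by how far the bond changes have come, the transition state is late.

How do the transfer of H7 and the carbon-carbon cleavage compare there? For the two bonds at the hydrogen, C5-H7 and N7-H7 are about equally far along at the transition state. For the two bonds at the carboxyl carbon, C9-C5 and C5-H7 are about equally far along at the transition state.

How high is the saddle point? The path itself yields a barrier of 71.0 kcal/mol in electronic energy above the minimum at the reactant end of the path at B3LYP-D3(BJ)/def2-SVP in the gas phase. A single-point energy on the same geometry yields a barrier of 78.3 kcal/mol in electronic energy above the minimum at the reactant end of the path at ωB97M-V/def2-TZVP//B3LYP-D3(BJ)/def2-SVP in the gas phase.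

What remains is the product end, where H7 belongs to the carboxyl fragment and the two fragments stand side by side. The calculation gives that at 100% of the stretch of the path in which the bonds change the electronic energy at B3LYP-D3(BJ)/def2-SVP in the gas phase is 61.3 kcal/mol above the minimum at the reactant end of the path, with C5-H7 at 1.12 Å (bond order 0.83), C9-C5 at 2.64 Å (0.05), N7-H7 at 1.93 Å (0.08).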